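What sits on the reacting atoms of `CC(C)(C)[N+:8]([B-:3](F)(F)[CH2:9][CH:6]=[CH2:1])=[CH2:5]>>CC(C)(C)[N:8]([B:3](F)F)[CH2:5][CH2:1][CH:6]=[CH2:9]`?

The step drawn here, read from left to right, is a transfer of the allyl group from boron to the imine carbon within the adduct of an allylborane with an imine, over a ring of six, giving an aminoborane.

On the left, B3 bears two fluorines and the allyl group, joined through its methylene carbon C9, and carries the formal negative charge. N8 bears B3, a tert-butyl group and the methylene carbon C5, to which it is doubly bonded, and carries the formal positive charge. Within the allyl group, C9 is joined to C6, which bears one hydrogen, and C6 is doubly bonded to the methylene end C1.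

Which bonds change? C1-C5 forms between the allyl end and the imine carbon. C9-B3 breaks. C6-C9 rises to a double bond, and C1-C6 drops to a single bond. N8-C5 also drops to a single bond.

What stands on the right? The product is an uncharged molecule. C5, C1, C6 and C9 make an unbranched chain of four carbons on N8, with the double bond at the chain's end, and B3 bears three atoms: N8 and the two fluorines.

Barriers are heights above the reactant at its lowest located minimum; the barriers told here are electronic energies, all at B3LYP-D3(BJ)/def2-SVP; the structures are the gas-phase ones throughout, and a solvent model is laid on them in single-point calculations. This step's numbers are for its boat transition state, which lies above the chair.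

From the gas phase to a conductor-like polarizable continuum model of acetonitrile this step's barrier goes from 13.9 kcal/mol to 17.1 kcal/mol; that makes a shift of +3.2 kcal/mol.

Taking the 81 counted steps of the class together, the median shift of the barrier is +2.1 kcal/mol; eight of ten lie between +0.9 kcal/mol and +3.2 kcal/mol; this step belongs to those counted and lies at the upper edge of that span.

As for a further step of this class, the estimate of the barrier in the conductor-like model of acetonitrile is the value in the gas phase plus 2.1 kcal/mol; that estimate has a margin of 1.2 kcal/mol, the span's greatest distance from the median; the margin is as wide as the shift scatters in the class and says nothing of a model's accuracy; more than half of the median shift is margin here (1.2 kcal/mol of 2.1 kcal/mol): the direction carries to a further step, the size much less so.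

With this step's own numbers the rule reads 13.9 kcal/mol plus 2.1 kcal/mol, or 16.0 kcal/mol, while the conductor-like model of acetonitrile gives 17.1 kcal/mol, a distance of 1.1 kcal/mol, inside the margin; with nothing added the gap would be 3.2 kcal/mol.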